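In `C/[N+:9]([CH2-:2])=[CH:6]/C#N.CO[CH:8]=[CH2:5]>>CO[C@H:8]1[CH2:2][N:9](C)[C@@H:6](C#N)[CH2:5]1` the bonds to be made are C6-C5 and C2-C8, and C5-C8 drops to a single bond. As drawn, from left to right, this step is a 1,3-dipolar cycloaddition of an azomethine ylide to an alkene. The azomethine ylide `[CH2-:2]/[N+:9](C)=[CH:6]\C#N` is a chain of three atoms, C2, N9 and C6. C2 is a methylene end with a formal negative charge. N9 has the formal positive charge and a methyl group, and a double bond joins it to C6. C6 bears one hydrogen and the cyano group. The alkene `[CH2:5]=[CH:8]OC` has two reacting carbons: C8 bears one hydrogen and the methoxy group, and C5 is a methylene end. The transition state has the exo shape, with the methoxy group as the reference group. The product `CO[C@@H:8]1[CH2:5][C@H:6](C#N)[N:9](C)[CH2:2]1` is neutral, and new in it is a five-membered ring of C2, N9, C6, C5 and C8. N9 is now an uncharged amine nitrogen with three single bonds, to C2, C6 and its methyl group. C6 and C8 are stereocentres, with the cyano group on C6 and the methoxy group on C8, and C2 and C5 are ring methylene groups. One level throughout, B3LYP-D3(BJ)/def2-SVP, geometries and harmonic frequencies included; 298.15 K, ideal gases at 1 atm each; in this class two molecules meet at the saddle point; each barrier is taken from the separated molecules. A Gibbs free energy of activation adds to the electronic barrier the changes in zero-point energy, thermal enthalpy and, times minus the temperature, entropy. +15.2 kcal/mol: that is the correction of this step, whose barrier is 3.5 kcal/mol in electronic energy and 18.7 kcal/mol in free energy. The entropy term alone comes to +14.5 kcal/mol: at the saddle point two molecules move as one unit, and free motion has turned into vibration. +14.4 kcal/mol is the median correction over 62 of the class's steps, and +13.5 kcal/mol to +15.2 kcal/mol holds four in five of them; the step told here lies at the upper end of that range. The rule to carry over: electronic barrier plus 14.4 kcal/mol gives the barrier in free energy, within 0.9 kcal/mol for at least four in five counted steps. Tried on this step: 3.5 kcal/mol and 14.4 kcal/mol add up to 17.9 kcal/mol; the calculation gives 18.7 kcal/mol: 0.8 kcal/mol off, inside the margin.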